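`CO[C@@:7]12[CH:8]=[CH:3][C@@H:11]([O:6][C:5]1=O)[C:2](C(F)(F)F)=[CH:4]2>>CO[c:7]1[cH:8][cH:3][cH:11][c:2](C(F)(F)F)[cH:4]1.O=[C:5]=[O:6]`

`CO[C@@:7]12[CH:8]=[CH:3][C@@H:11]([O:6][C:5]1=O)[C:2](SC)=[CH:4]2>>CO[c:7]1[cH:8][cH:3][cH:11][c:2](SC)[cH:4]1.O=[C:5]=[O:6]`

As drawn, from left to right, either reaction is a retro-Diels-Alder loss of carbon dioxide from the bicyclic adduct of a 2-pyrone and an alkyne.

The trifluoromethyl member and the methylthio member share one skeleton and one set of bond changes. Each reactant is a bicycle in which two bridgehead carbons, C7 and C11, are joined by three two-atom bridges: the alkene C8-C3, the alkene C4-C2 and the lactone unit C5-O6. C7 carries a methoxy group and is bonded to C5, the carbonyl carbon of the lactone; C11 carries a hydrogen and is bonded to the ring oxygen O6.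

Two bonds break, C7-C5 and C11-O6, and these are the bonds that tie the lactone bridge to the bridgeheads. No bond forms between atoms that were unconnected. O6-C5 rises to a double bond. The ring bonds C7-C8, C7-C4, C3-C11 and C11-C2 are drawn single in the reactant and gain double-bond character, whereas C8-C3 and C4-C2 are drawn double there and stand in the benzene ring of the product.

The one change between the members is the group on C2: a trifluoromethyl group in the trifluoromethyl member, a methylthio group in the methylthio member. C2 lies on neither breaking bond. It is bonded to C11, so the group sits next to a reacting atom, and C4 stands between C2 and C7.

The products are carbon dioxide, made up of C5, O6 and the carbonyl oxygen, and a benzene ring of C7, C8, C3, C11, C2 and C4, with the methoxy group on C7 and the varied group on C2.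

Both media use one set of geometries, optimised in the gas phase; either member's barrier starts from the reactant at its lowest located minimum; a gap is called only where it is larger than 1.0 kcal/mol; electronic energy and the level B3LYP-D3(BJ)/def2-SVP apply to every barrier here. In the gas phase, the trifluoromethyl member has a barrier of 12.6 kcal/mol and the methylthio member one of 14.6 kcal/mol, a gap of 2.0 kcal/mol with the trifluoromethyl member as the lower. In a conductor-like polarizable continuum model of toluene the calculation gives 12.3 kcal/mol for the trifluoromethyl member and 14.1 kcal/mol for the methylthio member, a gap of 1.8 kcal/mol with the trifluoromethyl member as the lower. The trifluoromethyl member's barrier moves by -0.3 kcal/mol from the gas phase to the conductor-like model of toluene, the methylthio member's by -0.5 kcal/mol: the gap (the methylthio member's barrier less the trifluoromethyl member's) goes from +2.0 kcal/mol to +1.8 kcal/mol and so moves by 0.2 kcal/mol. Taking the counted pairs of the class together, 329 pairs of 247 reactions, the same change of medium moves a barrier by 0.5 kcal/mol in the median and a pair's gap by 0.2 kcal/mol, sizes without sign; eight of ten gaps move by 0.4 kcal/mol or less; the order that is called in the gas phase, in 129 pairs, stands in the conductor-like model of toluene in 115, is turned round in none and is too close to call in 14; this pair is among those counted. Turning to a further pair of the class, the gap in the conductor-like model of toluene is estimated as the gap in the gas phase, plus or minus 0.4 kcal/mol in eight cases of ten; against a gap's 0.2 kcal/mol, a barrier's own median move is 0.5 kcal/mol: twice as much or more; how true the continuum model is lies outside these numbers. With 0.2 kcal/mol, the move of this pair's gap lies within the allowance of 0.4 kcal/mol; the pair's order holds: the trifluoromethyl member has the lower barrier in the gas phase and in the conductor-like model of toluene.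

How often such an estimate holds was counted on some computed cases of the class; for further cases it may hold less often.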